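`C[S:7]C.CC[CH:6](CC)[Cl:3]`

Notes to self on this step, structures before any energy. On the sulfur side, S7 sits between two methyl groups and has nothing else attached. On the carbon side, C6 carries one hydrogen, two ethyl groups and Cl3, which makes it the middle carbon of a five-carbon chain and a secondary carbon. The reaction as drawn: `C[S:7]C.CC[CH:6](CC)[Cl:3]>>CC[CH:6](CC)[S+:7](C)C.[Cl-:3]`. The step drawn here, read from left to right, is a bimolecular alkylation of a sulfide by an alkyl halide to a sulfonium salt.

Two bonds change. S7-C6 forms and C6-Cl3 breaks. In the drawn product S7 bears three carbons and a formal positive charge, and Cl3 stands alone as chloride with a formal negative charge. The ethyl groups and the methyl groups stay as drawn on both sides. The step starts from two neutral molecules and ends with two ions.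

What would one expect from these structures alone? The forecaster reasoned that the two ethyl groups on C6 should make the attack of S7 costly. The forecaster judged that chloride as a leaving group should keep the barrier from being extreme. The forecaster concluded that the barrier should be typical of such substitutions. A secondary carbon would give little support to cationic character, so the path should run in one continuous stage. Neutral S7 would have to build charge, so the transition state should lie past the midpoint and come late. The forecaster concluded that C6-Cl3 should change before S7-C6.

Now to the calculation. Conventions for everything below: unless something else is named, an energy here is an electronic energy at B3LYP-D3(BJ)/ma-def2-SVP (with p functions on hydrogen) in a conductor-like polarizable continuum model of acetonitrile, and a barrier is counted from the complex of the two partners; the geometries were optimised in that medium too. Bond orders are Wiberg bond orders in the IAO basis and charges are IAO charges.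

Watch S7-C6 and C6-Cl3: at 1% of the stretch of the path in which the bonds change the electronic energy at B3LYP-D3(BJ)/ma-def2-SVP (with p functions on hydrogen) in a conductor-like polarizable continuum model of acetonitrile is 5.4 kcal/mol above the complex of the two partners, with S7-C6 at 3.18 Å (bond order 0.02), C6-Cl3 at 2.02 Å (0.81).

Where does the transition state lie along that stretch? The transition state lies at 47% of the stretch of the path in which the bonds change. The climb to it comes out as a 24.9 kcal/mol barrier in electronic energy above the complex of the two partners at ωB97M-V/def2-TZVP//B3LYP-D3(BJ)/ma-def2-SVP (with p functions on hydrogen) in a conductor-like polarizable continuum model of acetonitrile. Next to it stands a 16.3 kcal/mol barrier in electronic energy above the complex of the two partners at B3LYP-D3(BJ)/ma-def2-SVP (with p functions on hydrogen) in a conductor-like polarizable continuum model of acetonitrile. On the height, the blind forecast of 25.0 kcal/mol for the barrier in electronic energy above the complex of the two partners at B3LYP-D3(BJ)/ma-def2-SVP (with p functions on hydrogen) in a conductor-like polarizable continuum model of acetonitrile lies 8.7 kcal/mol over the calculated value.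

How far along is the transition state by bond order? The blind forecast that the transition state would be late does not hold: the two forming and breaking bonds have made 49% of their change in bond order at the transition state, on average: by that measure (under 40% early, over 60% late) it is central; where it lies on the way, in per cent of the stretch, is another measure.

Do the two bonds change together or one after the other? The blind forecast that C6-Cl3 would change before S7-C6 along the path has the numbers leaning in its favour: the bond orders put C6-Cl3 ahead, though the lead is not wide enough on every measure for a firm call. As for the shape of the path, the forecast that the path would run in one stage holds: along the path the bonds change in one stage.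

Back to S7-C6 and C6-Cl3: at 76% of the stretch of the path in which the bonds change the electronic energy at B3LYP-D3(BJ)/ma-def2-SVP (with p functions on hydrogen) in a conductor-like polarizable continuum model of acetonitrile is 11.1 kcal/mol above the complex of the two partners, with S7-C6 at 2.34 Å (bond order 0.62), C6-Cl3 at 2.94 Å (0.07).

The point at 76% of that stretch is not the path's end: its energy stands 16.6 kcal/mol above the minimum at the product end of the path. The calculation gives a reaction energy in electronic energy between the minima at the two ends of the path at B3LYP-D3(BJ)/ma-def2-SVP (with p functions on hydrogen) in a conductor-like polarizable continuum model of acetonitrile that comes to -5.5 kcal/mol.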